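Two new bonds have to be made in `CC[C:7]#[N+:5][N-:1]C.C1CC1[C:8]#[CH:6]>>CC[c:7]1[n:5][n:1](C)[c:8](C2CC2)[cH:6]1`: C7-C6 and N1-C8. Nothing is cut as drawn: N5 stays bound to both C7 and N1, and C6 stays bound to C8. C7 carries the ethyl group and is triply bonded to N5, which bears the formal positive charge; N1, with the formal negative charge, carries the methyl group. In the other molecule, C8 carries the cyclopropyl group and is triply bonded to C6, which carries a hydrogen. Joining the ends of the two molecules closes a ring of five atoms in the product, C7, N5, N1, C8 and C6, where C7-N5 and C6-C8 are ring bonds and no triple bond remains.

As drawn, from left to right, this step is a 1,3-dipolar cycloaddition of a nitrile imine to an alkyne.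

The saddle point and the minima on both sides were optimised at B3LYP-D3(BJ)/def2-SVP, and every other level is a single point on those geometries. At the saddle point the reacting atoms form a ring of five atoms. How high does the barrier of this step stand at the geometry's own level? How far does that number differ at each of the other levels, and what does the reaction energy come to at each?

Unless something else is named, barriers are counted from the separated molecules and given in electronic energy, in the gas phase, at B3LYP-D3(BJ)/def2-SVP. The differences from the geometry's own level come first, one functional after another. Set against B3LYP-D3(BJ)/def2-SVP, B3LYP/6-31G(d)//B3LYP-D3(BJ)/def2-SVP raises the barrier, counted from the separated molecules, by 5.3 kcal/mol; both barriers are in electronic energy in the gas phase. The dispersion term has a number of its own, and it belongs to the basis set of the geometry's level. At B3LYP-D3(BJ)/def2-SVP, in electronic energy, the D3(BJ) dispersion term lowers the barrier, counted from the separated molecules, by 6.4 kcal/mol. Three levels with functionals of other names remain, each taken in turn. For the opening one of these, set against B3LYP-D3(BJ)/def2-SVP, M06-2X/def2-TZVP//B3LYP-D3(BJ)/def2-SVP raises the barrier, counted from the separated molecules, by 4.8 kcal/mol; both barriers are in electronic energy in the gas phase. For the next, set against B3LYP-D3(BJ)/def2-SVP, ωB97M-V/def2-TZVP//B3LYP-D3(BJ)/def2-SVP raises the barrier, counted from the separated molecules, by 3.3 kcal/mol; both barriers are in electronic energy in the gas phase. For the final one, set against B3LYP-D3(BJ)/def2-SVP, ωB97X-D/def2-TZVP//B3LYP-D3(BJ)/def2-SVP raises the barrier, counted from the separated molecules, by 4.9 kcal/mol; both barriers are in electronic energy in the gas phase.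

Now the barriers themselves, in the same order of levels, with the geometry's own level at the head. With the saddle point and the minima on both sides kept as optimised at B3LYP-D3(BJ)/def2-SVP, the barrier in electronic energy above the separated molecules in the gas phase comes to 4.3 kcal/mol at B3LYP-D3(BJ)/def2-SVP, 9.6 kcal/mol at B3LYP/6-31G(d), 10.7 kcal/mol at B3LYP/def2-SVP, 9.1 kcal/mol at M06-2X/def2-TZVP, 7.6 kcal/mol at ωB97M-V/def2-TZVP and 9.2 kcal/mol at ωB97X-D/def2-TZVP.

The energy of the step as a whole remains, level by level. The series opens with a -111.2 kcal/mol reaction energy at B3LYP-D3(BJ)/def2-SVP in the gas phase, in electronic energy, between the separate, relaxed molecules of the two sides. Next comes a -104.1 kcal/mol reaction energy at B3LYP/6-31G(d)//B3LYP-D3(BJ)/def2-SVP in the gas phase, in electronic energy, between the separate, relaxed molecules of the two sides. Then comes a -104.0 kcal/mol reaction energy at B3LYP/def2-SVP//B3LYP-D3(BJ)/def2-SVP in the gas phase, in electronic energy, between the separate, relaxed molecules of the two sides. The calculation places the step at a -109.0 kcal/mol reaction energy at M06-2X/def2-TZVP//B3LYP-D3(BJ)/def2-SVP in the gas phase, in electronic energy, between the separate, relaxed molecules of the two sides. Beside it stands a -113.2 kcal/mol reaction energy at ωB97M-V/def2-TZVP//B3LYP-D3(BJ)/def2-SVP in the gas phase, in electronic energy, between the separate, relaxed molecules of the two sides. The final entry is a -112.3 kcal/mol reaction energy at ωB97X-D/def2-TZVP//B3LYP-D3(BJ)/def2-SVP in the gas phase, in electronic energy, between the separate, relaxed molecules of the two sides.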